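`C/[C:4](N)=[C:2](/O)[CH:9]=[O:6]`

Both reactions move one hydrogen across the same skeleton. In each, an aldehyde carbon C9, bearing H9 and doubly bonded to O6, is attached to the hydroxyl-bearing carbon C2, and C2 is doubly bonded to the amino-bearing carbon C4. C9-H9 breaks and C4-H9 forms in the same step. The C2-C4 bond drops to a single bond. The C2-C9 bond rises to a double bond, and the product is a ketene. The reacting atoms H9, C9, C2 and C4 close a ring of four atoms at the transition state.

The methyl member is `C/[C:4](N)=[C:2](/O)[CH:9]=[O:6]>>C[C@H:4](N)[C:2](O)=[C:9]=[O:6]` and the hydrogen member is `N/[CH:4]=[C:2](\O)[CH:9]=[O:6]>>N[CH2:4][C:2](O)=[C:9]=[O:6]`. The one change is the group on C4, methyl in place of hydrogen. It sits directly on the atom that receives H9. Three questions are open. What does the group do to the height of the barrier? Does it alter the geometry around the migrating hydrogen? Does it shift charge at the receiving carbon?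

For the conventions, energies are given in electronic energy at ωB97M-V/def2-TZVP//B3LYP-D3(BJ)/def2-SVP in the gas phase, unless something else is named, and a barrier is counted from the minimum at the reactant end of the path. On the barrier, the calculation gives that the barrier in electronic energy above the minimum at the reactant end of the path at ωB97M-V/def2-TZVP//B3LYP-D3(BJ)/def2-SVP in the gas phase of the methyl member and that of the hydrogen member lie 0.7 kcal/mol apart, which counts as about the same.

The group stands on C4. The bond to ask about next is C4-H9, set against its partner C9-H9. According to the calculation, C4-H9 at the transition state of the methyl member, 1.54 Å, is longer than C9-H9, 1.43 Å. The calculation also finds that C4-H9 at the transition state of the hydrogen member, 1.52 Å, is longer than C9-H9, 1.46 Å. Set side by side, the two members are about the same in the C4-H9 distance, the C9-H9 distance, the charge on H9 and the charge on C9, all at the transition state. As to the place of the saddle point along the path, the transition state is central in both members.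

What remains is the substituted carbon itself. Here charges are IAO charges and bond orders are Wiberg bond orders in the IAO basis, at B3LYP-D3(BJ)/def2-SVP. By that analysis, the charge on C4 at the transition state of the methyl member, 0.17 e, is more positive than that at the transition state of the hydrogen member, 0.01 e.

Where does the step end for each member? The calculation gives that the reaction energy in electronic energy between the minima at the two ends of the path at ωB97M-V/def2-TZVP//B3LYP-D3(BJ)/def2-SVP in the gas phase for the hydrogen member, 25.2 kcal/mol, and that for the methyl member, 25.3 kcal/mol, are about the same.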